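`CC[CH:8]=[N+:7]=[N-:2].C[C:5](C)=[CH2:4]`

Five atoms make up the ring in which the bonds change: C8, N7, N2, C5 and C4. Three of them come from diazopropane, `CC[CH:8]=[N+:7]=[N-:2]`, where they form a chain. C8 carries one hydrogen and an ethyl group and is drawn with a double bond to N7. N7, the central nitrogen, has a formal positive charge and is drawn with a double bond to the terminal nitrogen N2, which has a formal negative charge. The other two ring atoms come from isobutene, `C[C:5](C)=[CH2:4]`, whose double bond joins the methylene end C4 to C5. C5 carries two methyl groups, and C4 carries two hydrogens.

The whole change is drawn as one step. The new bond C8-C4 forms between the carbon end of the three-atom chain and the methylene end of the partner, and the new bond N2-C5 forms between the terminal nitrogen and the carbon that bears the two methyl groups. In the same step, C8-N7 drops to a single bond and C4-C5 drops to a single bond. N7-N2 is drawn as a double bond in both the reactant and the product.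

The product, `CC[C@@H:8]1[N:7]=[N:2][C:5](C)(C)[CH2:4]1`, is a neutral five-membered ring with two adjacent nitrogen atoms. Going round the ring, the atoms run C8, N7, N2, C5, C4 and back to C8. The ethyl group remains on C8, which keeps its one hydrogen, is bonded to N7 and C4, and is drawn as a stereocentre of one configuration. Both methyl groups remain on C5, a ring carbon bonded to N2 and C4. C4 is the ring methylene group between C8 and C5.

As drawn, this reaction is a 1,3-dipolar cycloaddition of a diazo compound to an alkene; a card of that class is counted over 55 such reactions that we have computed ourselves, each with a path that joins its two ends; all of them are computed here along the path that bonds the substituted carbon of the alkene to the nitrogen end of the dipole, pair a diazo compound with a 1,1-disubstituted alkene, and vary in the group on the diazo carbon and in the second group on the carbon that bears a methyl group. A barrier counts from the separated molecules; all energies are electronic, at ωB97M-V/def2-TZVP//B3LYP-D3(BJ)/def2-SVP in the gas phase. The card's barriers have a median of 16.9 kcal/mol; eight of ten lie between 11.4 kcal/mol and 22.4 kcal/mol. With each member left out in turn, the median of the others misses its barrier by 3.8 kcal/mol on the mean and comes within two kcal/mol for 31% of them. Left out in its turn, this reaction is given 16.9 kcal/mol. Calculated, the barrier is 15.6 kcal/mol. Against the card's middle eight tenths this barrier lies inside the span. The estimate is 1.3 kcal/mol too high; this miss is smaller than the card's mean error, 3.8 kcal/mol. At the saddle point, for C8-C4 eight of ten of the card's reactions have 2.11 Å to 2.24 Å, the card estimates 2.19 Å, and the calculation gives 2.25 Å; for N2-C5 eight of ten of the card's reactions have 2.21 Å to 2.47 Å, the card estimates 2.33 Å, and the calculation gives 2.32 Å. The saddle point is early, judged by how far the bond changes have come.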